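`Cl[C:3]#[N+:7][O-:2].CSC1=CC(=O)[CH:9]=[CH:6]C1=O`

Five atoms make up the ring in which the bonds change: C3, N7 and O2 of one partner, C6 and C9 of the other. The step as drawn is `Cl[C:3]#[N+:7][O-:2].CSC1=CC(=O)[CH:9]=[CH:6]C1=O>>CSC1=CC(=O)[C@H:9]2[O:2][N:7]=[C:3](Cl)[C@H:6]2C1=O`. The step drawn here, read from left to right, is a 1,3-dipolar cycloaddition of a nitrile oxide to an alkene.

The nitrile oxide, `[O-:2][N+:7]#[C:3]Cl`, carries a chlorine atom on C3. C3 is joined to N7 by a triple bond, and N7 is joined to O2; N7 bears the formal positive charge and O2 the formal negative one. The alkene, `CSC1=CC(=O)[CH:9]=[CH:6]C1=O`, is a six-membered ring with two carbonyl groups opposite each other and a methylsulfanyl group on one ring carbon. Its reacting double bond is C6-C9, and each of these two atoms carries one hydrogen and is bonded to a carbonyl carbon.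

Two bonds form, C3-C6 and O2-C9. The drawn product, `CSC1=CC(=O)[C@H:9]2[O:2][N:7]=[C:3](Cl)[C@H:6]2C1=O`, carries a new five-membered ring beside the six-membered one. In it, C6-C9 drops to a single bond, C3-N7 is drawn as a double bond, and O2 is bonded to both N7 and C9. The chlorine atom stays on C3. N7 gains no new bonding partner. What the drawing leaves open is where on the path the transition state lies, how high the barrier stands and how far the two forming bonds have come there.

For the path below, the level is B3LYP-D3(BJ)/def2-SVP in the gas phase, the energies are given in electronic energy and a barrier is counted from the complex of the two partners, unless something else is named. Likewise, bond orders are Wiberg bond orders in the IAO basis. Along the path the bonds change in one stage.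

The atoms to watch are C3 and C6 on one side, O2 and C9 on the other. 25% into the stretch of the path in which the bonds change, the electronic energy at B3LYP-D3(BJ)/def2-SVP in the gas phase stands at 9.1 kcal/mol above the complex of the two partners; C3-C6 is 2.35 Å long (bond order 0.17), O2-C9 is 2.40 Å long (0.15).

Where does the transition state lie? The transition state lies at 33% of the stretch of the path in which the bonds change.

How high is the barrier? The calculation gives a 9.6 kcal/mol barrier at B3LYP-D3(BJ)/def2-SVP in the gas phase, in electronic energy, above the complex of the two partners, and beside it a 12.3 kcal/mol barrier at ωB97M-V/def2-TZVP//B3LYP-D3(BJ)/def2-SVP in the gas phase, in electronic energy, above the complex of the two partners.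

How far have the two forming bonds come at the transition state? At the transition state the two forming bonds stand, on average, at 24% of their change in bond order; under 40% counts as early and over 60% as late, so it is early; the per cent of the stretch measures something else, the place on the way.

C3-C6 and O2-C9 are again the bonds to read on the far side of the saddle point. 74% into the stretch of the path in which the bonds change, the electronic energy at B3LYP-D3(BJ)/def2-SVP in the gas phase stands at 10.0 kcal/mol below the complex of the two partners; C3-C6 is 1.73 Å long (bond order 0.79), O2-C9 is 1.94 Å long (0.61).

At 74% of that stretch the path is not yet at its end: the energy there lies 24.7 kcal/mol above the minimum at the product end of the path. The step has a reaction energy of -34.7 kcal/mol at B3LYP-D3(BJ)/def2-SVP in the gas phase, in electronic energy, between the minima at the two ends of the path. For steps of this kind the more reliable ωB97M-V/def2-TZVP puts the reaction energy about 10 kcal/mol lower than B3LYP-D3(BJ)/def2-SVP does, which would make it about -45 kcal/mol for this step.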